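Two bonds have to be made in `Fc1ccccc1[C:9]#[N+:2][S-:3].c1coc([CH:8]=[CH2:1])n1>>Fc1ccccc1[C:9]1=[N:2][S:3][C@@H:8](c2ncco2)[CH2:1]1`: C9-C1 and S3-C8. Two further bonds change their order. C9-N2 drops to a double bond, and C1-C8 drops to a single bond. No bond breaks outright, so all atoms of both partners stay in the product as drawn.

What do the partners bring to these bonds? On the left stands `Fc1ccccc1[C:9]#[N+:2][S-:3]`, with a chain of three atoms: C9 carries the fluorinated benzene ring and is triply bonded to N2, N2 bears a formal positive charge, and the terminal S3 bears a formal negative charge. Beside it stands `[CH2:1]=[CH:8]c1ncco1`: C8 and C1 are joined by a double bond, C8 carries the oxazole ring, and C1 is a bare methylene end.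

The two ends of the chain, C9 and S3, meet the two carbons of the double bond: C9 meets C1, and S3 meets C8. The product holds a new five-membered ring. In that ring N2 and S3 stay bonded to each other, and C8 carries the oxazole ring beside S3.

The step drawn here, read from left to right, is a 1,3-dipolar cycloaddition of a nitrile sulfide to an alkene.

Three things are open. Where on the path does the transition state lie, and how high is it? How much energy lies between the two ends of the path? Do the two new bonds change together or one after the other?

The distances on the path come with bond orders. Bond orders are Wiberg bond orders in the IAO basis. The level is B3LYP-D3(BJ)/def2-SVP in the gas phase and the energies are given in electronic energy, unless something else is named; a barrier is counted from the complex of the two partners.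

Where do C9 and C1, S3 and C8 stand at a point near the start of the stretch in which the bonds change? At 3% of the stretch of the path in which the bonds change the electronic energy at B3LYP-D3(BJ)/def2-SVP in the gas phase is 8.8 kcal/mol above the complex of the two partners, with C9-C1 at 2.67 Å (bond order 0.06), S3-C8 at 3.10 Å (0.05).

Now the top of the climb. The transition state lies at 33% of the stretch of the path in which the bonds change. Judged by how far the bond changes have come, the transition state is early. How high is it? The saddle point has a 12.8 kcal/mol barrier in electronic energy above the complex of the two partners at B3LYP-D3(BJ)/def2-SVP in the gas phase, and beside it stands a 15.1 kcal/mol barrier in electronic energy above the complex of the two partners at ωB97M-V/def2-TZVP//B3LYP-D3(BJ)/def2-SVP in the gas phase.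

Past the saddle point, look again at the same two pairs of atoms and at the energy of the structure that holds them. At 49% of the stretch of the path in which the bonds change the electronic energy at B3LYP-D3(BJ)/def2-SVP in the gas phase is 8.6 kcal/mol above the complex of the two partners, with C9-C1 at 1.93 Å (bond order 0.62), S3-C8 at 2.72 Å (0.38). At 49% of that stretch the path is not yet at its end: the energy there lies 37.2 kcal/mol above the minimum at the product end of the path. The calculation gives a reaction energy in electronic energy between the minima at the two ends of the path at B3LYP-D3(BJ)/def2-SVP in the gas phase that comes to -28.6 kcal/mol.

And do the two new bonds change together or one after the other? Along the path the bonds change in one stage. C9-C1 is half changed at 43% of the stretch of the path in which the bonds change, and S3-C8 is half changed at 56% of that stretch. On the same geometries the more reliable ωB97M-V/def2-TZVP gives this step a reaction energy of -40.2 kcal/mol.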